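Student: How close can one come to the barrier and the transition-state geometry of this cycloaddition just by looking at the structures?

Begin with what the forecaster could see. It had the drawn structures, the list of bonds that change, and the level and medium that were asked for. It saw no energy, no length and no bond order from the calculation. The reaction is `CC(=O)[C:4]#[N+:9][O-:3].C[C:6]1=[CH:7]C1>>CC(=O)[C:4]1=[N:9][O:3][C@@H:7]2C[C@:6]12C`, and partner A is `CC(=O)[C:4]#[N+:9][O-:3]`, which bears O3, C4 and N9, and partner B is `C[C:6]1=[CH:7]C1`, which bears C6 and C7. Read from the drawing, C4-C6 forms and O3-C7 forms, so a five-membered ring closes onto the three-membered ring of partner B. C6 carries a methyl group, C7 carries a hydrogen, and C4 carries an acetyl group.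

Now the reasoning. The forecaster reasoned that the three-membered ring would be relieved as C6 and C7 go from trigonal to tetrahedral. The reaction should therefore give off a great deal of energy, and the barrier was expected to be low. The forecaster thought that the acetyl group makes C4 the electrophilic end of the dipole, and that the methyl group makes C7 the nucleophilic carbon of the alkene. To the forecaster, joining C4 to C6 and O3 to C7 was a mismatched pairing, which should push the barrier up somewhat. The forecaster argued that the oxygen would approach the open C7 easily, while the methyl group should hold C4 back from C6. With a low barrier and a large release of energy, the transition state was expected to come early, with both forming bonds still long.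

Then the calculation, starting with the geometry. The reacting atoms form a ring of five atoms at the saddle point, and the path runs in one stage. The optimised saddle point has C4-C6 at 2.32 Å at the transition state. On this carbon-carbon distance, the forecast of 2.32 Å for C4-C6 came out exactly right, which counts as a hit. The other contact appears as O3-C7 at 2.47 Å. The forecast of 2.15 Å for O3-C7 came out 0.32 Å too short. For scale, the finished ring has C4-C6 at 1.49 Å at the product end of the path and O3-C7 at 1.42 Å.

How far have the bonds come? A word on definitions is needed here: the charges are IAO charges and the bond orders are of Wiberg's kind, in the IAO basis, at B3LYP-D3(BJ)/def2-SVP. Among the forming bonds one finds C4-C6 with a bond order of 0.22 at the transition state and O3-C7 with a bond order of 0.16. The double bond of partner B stands as C6-C7 with a bond order of 1.67. In summary form, on average the two forming bonds stand at 19% of their change in bond order. As to where the saddle point lies along the path, the blind forecast that the transition state would be early holds: the saddle point is early.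

Last come the energies, and their convention must be fixed: the level is ωB97M-V/def2-TZVP//B3LYP-D3(BJ)/def2-SVP in the gas phase and the energies are given in enthalpy, unless something else is named; a barrier is counted from the complex of the two partners. The two ends of the path are separated by a reaction energy of -70.9 kcal/mol in enthalpy between the minima at the two ends of the path at ωB97M-V/def2-TZVP//B3LYP-D3(BJ)/def2-SVP in the gas phase. A look at what the climb is made of is also available: the 13.7 kcal/mol of electronic energy to distort partner A, the 5.1 kcal/mol of electronic energy to distort partner B and the electronic interaction energy of -13.4 kcal/mol between them add up to the barrier of 5.4 kcal/mol in electronic energy above the separated molecules at B3LYP-D3(BJ)/def2-SVP in the gas phase. The height of the saddle point is a barrier in enthalpy above the complex of the two partners at ωB97M-V/def2-TZVP//B3LYP-D3(BJ)/def2-SVP in the gas phase that comes to 13.2 kcal/mol. Set against that number, the blind forecast of 9.0 kcal/mol for the barrier in enthalpy above the complex of the two partners at ωB97M-V/def2-TZVP//B3LYP-D3(BJ)/def2-SVP in the gas phase came out 4.2 kcal/mol too low.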